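The forecaster saw the structures, the bonds that change, the level, the medium and the question asked. It saw no energy, no distance and no charge from the calculation. Here is the drawing it worked from: `O=c1o[cH:9][cH:7][cH:1][c:3]1F.CS[C:4]#[C:2]C>>CS[C:4]1=[C:2](C)[C@@H:9]2OC(=O)[C@@:3]1(F)[CH:1]=[CH:7]2`. As drawn, from left to right, this step is a Diels-Alder reaction of a 2-pyrone with an alkyne. Partner A is `O=c1o[cH:9][cH:7][cH:1][c:3]1F`, which bears C1, C3, C7 and C9, and partner B is `C[C:2]#[C:4]SC`, which bears C2 and C4.

Start by reading the drawing as a synthetic chemist would. In the ring of partner A, C3 carries the fluorine and stands next to the carbonyl carbon. C9 is the ring carbon joined to the ring oxygen, and C1 and C7 lie between these two ends. In partner B, C4 carries the methylthio group and C2 carries the methyl group. Two bonds form, C3-C4 and C9-C2, and the product is a bridged lactone. In that product C1-C7 is a double bond and so is C4-C2, and the fluorine sits on a bridgehead carbon.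

Two questions matter to anyone planning this step: how high the climb is, and what the transition state looks like. The forecaster reasoned that partner A would have to give up the stabilised conjugation of its ring, and it thought this would keep the barrier up. It judged that pairing the ring with the sulfur-bearing alkyne should keep the step accessible.

For the geometry, the forecaster reasoned that a sulfur lone pair would push electron density onto C2. It expected C9 to be the more electrophilic end of partner A and C3 the comparatively electron-rich end. The forecaster concluded that C9 should pair with C2. It expected that bond to be the shorter of the two forming bonds. The forecaster reasoned that fluorine on C3 and the methylthio group on C4 would keep C3-C4 the longer one. It expected the ring of partner A to be only partly bent at the top of the climb. The forecaster concluded that the transition state would lie roughly midway between reactant and product.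

Now to the optimised structure, beginning on the oxygen side of the ring. The calculation has C9-C2 at 2.09 Å at the transition state. The forecast of 2.12 Å for C9-C2 came out 0.03 Å too long, which counts as a hit. Over at the fluorine-bearing carbon, the optimised geometry has C3-C4 at 2.46 Å. The forecast of 2.50 Å for C3-C4 came out 0.04 Å too long, which counts as a hit. For a yardstick, the finished lactone has C3-C4 at 1.54 Å at the product end of the path and C9-C2 at 1.53 Å.

Next comes the height of the climb. Barriers are counted from the separated molecules; unless something else is named they are given in electronic energy, in the gas phase, at ωB97M-V/def2-TZVP//B3LYP-D3(BJ)/def2-SVP. With the saddle point and the minima on both sides kept as optimised at B3LYP-D3(BJ)/def2-SVP, the barrier in electronic energy above the separated molecules in the gas phase comes to 15.5 kcal/mol at B3LYP-D3(BJ)/def2-SVP, 14.5 kcal/mol at B3LYP-D3(BJ)/6-31G(d), 19.7 kcal/mol at B3LYP-D3(BJ)/def2-TZVP, 19.4 kcal/mol at M06-2X/6-311+G(d,p) and 21.6 kcal/mol at ωB97M-V/def2-TZVP. The blind forecast of 23.5 kcal/mol for the barrier in electronic energy above the separated molecules at ωB97M-V/def2-TZVP//B3LYP-D3(BJ)/def2-SVP in the gas phase came out 1.9 kcal/mol too high, which counts as a hit.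

A chemist also wants to know what pays for that climb and what comes back afterwards. Splitting the climb into bending the partners and their attraction for each other, the 19.8 kcal/mol of electronic energy to distort partner A, the 15.5 kcal/mol of electronic energy to distort partner B and the electronic interaction energy of -19.8 kcal/mol between them add up to the barrier of 15.5 kcal/mol in electronic energy above the separated molecules at B3LYP-D3(BJ)/def2-SVP in the gas phase. Between the frontier orbitals, the gap from the HOMO of partner A to the LUMO of partner B at B3LYP-D3(BJ)/def2-SVP, 6.9 eV, is larger than the gap from the HOMO of partner B to the LUMO of partner A at B3LYP-D3(BJ)/def2-SVP, 3.8 eV. Past the barrier, the balance for the whole step is a reaction energy of -40.2 kcal/mol in electronic energy between the separate, relaxed molecules of the two sides at ωB97M-V/def2-TZVP//B3LYP-D3(BJ)/def2-SVP in the gas phase.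

The surroundings enter the picture as well. Going from the gas phase to the SMD (solvation model based on density) continuum model of toluene at B3LYP-D3(BJ)/def2-SVP, in electronic energy, raises the barrier, counted from the separated molecules, by 1.3 kcal/mol. Going from the gas phase to the SMD (solvation model based on density) continuum model of acetonitrile at B3LYP-D3(BJ)/def2-SVP, in electronic energy, raises the barrier, counted from the separated molecules, by 1.9 kcal/mol.

That leaves the look of the transition state, which comes down to how much bonding has shifted by the top of the climb. The bond orders are of Wiberg's kind, in the IAO basis and the charges are IAO charges, at B3LYP-D3(BJ)/def2-SVP. The two new bonds come to a bond order of 0.21 for C3-C4 at the transition state and a bond order of 0.40 for C9-C2. The old triple bond of partner B stands at a bond order of 2.31 for C4-C2. Around the ring of partner A the calculation has a bond order of 1.44 for C1-C7, a bond order of 1.39 for C3-C1 and a bond order of 1.35 for C7-C9. Along the path the bonds change in one stage. At the transition state, C9-C2 is further along than C3-C4. Measured against the product, C3-C4 has covered 23% of the way to its product bond order at the transition state. On the oxygen side, C9-C2 has covered 41% of the way to its product bond order. The two forming bonds have made 32% of their change in bond order on average. The blind forecast that the transition state would be central does not hold: this is an early transition state.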